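`C[C:8](C)=[N+:3](C(F)F)[B-:6](F)(F)[CH2:7][CH:4]=[CH2:5]`

Six atoms make the ring in which the bonds change: C8, N3, B6, C7, C4 and C5, in that order around it, with C5 reaching back to C8 at the transition state. The same labels serve for all four members, and the ring is the same in each, so one drawn case will do for reading the chemistry. Here is the difluoromethyl member: `C[C:8](C)=[N+:3](C(F)F)[B-:6](F)(F)[CH2:7][CH:4]=[CH2:5]>>C[C:8](C)([CH2:5][CH:4]=[CH2:7])[N:3](C(F)F)[B:6](F)F`.

Reading it atom by atom. In the reactant, N3 is doubly bonded to C8, which carries two methyl groups. N3 has a positive formal charge, and B6, with its two fluorines, has a negative one. B6 also holds an allyl unit through C7, and that unit ends in the methylene carbon C5. In the same step, C5-C8 forms and C7-B6 breaks. The allyl unit ends up attached through its other end, and C4-C7 gains double-bond character while C5-C4 drops to a single bond. N3-C8 also drops to a single bond. The product, `[CH2:7]=[CH:4][CH2:5][C:8](C)(C)[N:3]([B:6](F)F)C(F)F`, has no formal charges left, and its boron holds only N3 and the two fluorines.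

What changes from member to member is the group on N3. That group is attached to the ring and is not one of its six atoms. The other three reactants are `[CH2:5]=[CH:4][CH2:7][B-:6](F)(F)[N+:3](=[C:8](C)C)C1CC1` for cyclopropyl, `[CH2:5]=[CH:4][CH2:7][B-:6](F)(F)[N+:3](CC#N)=[C:8](C)C` for cyanomethyl and `[CH2:5]=[CH:4][CH2:7][B-:6](F)(F)[N+:3](CC)=[C:8](C)C` for ethyl. In every member a carbon of the group is what touches N3, so the atom next to the ring is the same throughout. What hangs on that carbon differs. In difluoromethyl it bears two fluorines and a hydrogen. In cyanomethyl it is a methylene bearing a cyano group. In ethyl it is a methylene bearing a methyl group. The cyclopropyl group is a three-membered carbon ring, and the attached carbon is one of its members. Sorted as drawn, difluoromethyl and cyanomethyl carry atoms other than carbon and hydrogen, while cyclopropyl and ethyl carry carbon and hydrogen alone.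

Open questions for these notes: how high is the climb for each group, how far have the two main bonds come at the saddle point, how evenly do they change, and what does the whole reaction release?

Barriers next. Here the level is ωB97M-V/def2-TZVP//B3LYP-D3(BJ)/def2-SVP in the gas phase, energies are told in electronic energy and a barrier is measured from the reactant at its lowest located minimum, save where something else is named. In the calculation, in rising order of the barrier in electronic energy above the reactant at its lowest located minimum at ωB97M-V/def2-TZVP//B3LYP-D3(BJ)/def2-SVP in the gas phase: the difluoromethyl member, 9.2 kcal/mol; the cyanomethyl member, 11.6 kcal/mol; the cyclopropyl member, 13.6 kcal/mol; the ethyl member, 17.1 kcal/mol. The computed series has a range of 7.9 kcal/mol between the lowest and the highest value of the barrier in electronic energy above the reactant at its lowest located minimum at ωB97M-V/def2-TZVP//B3LYP-D3(BJ)/def2-SVP in the gas phase in the series. Its companion figure is a range of 7.2 kcal/mol between the lowest and the highest value of the barrier in electronic energy above the reactant at its lowest located minimum at B3LYP-D3(BJ)/def2-SVP in the gas phase in the series.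

Which other quantity changes from member to member along with those barriers? One at a time, starting with the boron-carbon bond on the ring. Bond orders are Wiberg bond orders in the IAO basis, at B3LYP-D3(BJ)/def2-SVP. How far has C7-B6 got at the saddle point in each member? C7-B6 has covered 28% of the way to its product bond order at the transition state of the difluoromethyl member, and C7-B6 has covered 32% of the way to its product bond order at the transition state of the cyanomethyl member. For the two groups of carbon and hydrogen alone, C7-B6 has covered 36% of the way to its product bond order at the transition state of the cyclopropyl member, and C7-B6 has covered 40% of the way to its product bond order at the transition state of the ethyl member.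

Does the share of its change that C7-B6 has made go along with the barrier?

Among the four members, in every pair that differs clearly in both, the lower barrier in electronic energy above the reactant at its lowest located minimum at ωB97M-V/def2-TZVP//B3LYP-D3(BJ)/def2-SVP in the gas phase goes with the smaller share of its change in bond order that C7-B6 has made at the transition state; in three further pairs the barrier differs though that share differs only slightly, in the same direction.

Now the new bond, C5-C8. C5-C8 has covered 41% of the way to its product bond order at the transition state of the difluoromethyl member, and C5-C8 has covered 46% of the way to its product bond order at the transition state of the cyanomethyl member. For the remaining pair, C5-C8 has covered 47% of the way to its product bond order at the transition state of the cyclopropyl member, and C5-C8 has covered 49% of the way to its product bond order at the transition state of the ethyl member.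

How evenly do the two bonds change? Synchronicity is the number to note here, and the calculation gives a synchronicity of 0.81 at the transition state of the difluoromethyl member and a synchronicity of 0.83 at the transition state of the cyanomethyl member. Completing the set are a synchronicity of 0.87 at the transition state of the cyclopropyl member and a synchronicity of 0.90 at the transition state of the ethyl member.

Where on the path does each saddle point stand? The transition state of the difluoromethyl member is early, and the transition state of the cyanomethyl member is early. For the other two, the transition state of the cyclopropyl member is central, and the transition state of the ethyl member is central.

Last quantity: the energy of the whole reaction, from the charged reactant to the neutral product. In the same calculation, in rising order of the reaction energy in electronic energy between the reactant and the product, each at its lowest located minimum at ωB97M-V/def2-TZVP//B3LYP-D3(BJ)/def2-SVP in the gas phase: the difluoromethyl member, -22.5 kcal/mol; the cyanomethyl member, -18.0 kcal/mol; the cyclopropyl member, -16.5 kcal/mol; the ethyl member, -13.6 kcal/mol.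

Does the reaction energy go along with the barrier?

Among the four members, the reaction energy between the reactant and the product, each at its lowest located minimum rises with the barrier in electronic energy above the reactant at its lowest located minimum at ωB97M-V/def2-TZVP//B3LYP-D3(BJ)/def2-SVP in the gas phase.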